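The reactant `C/C=C(C)\C(C)=C\O` is an open chain of four reacting carbon atoms with two double bonds, written with labels as `C/[CH:4]=[C:6](C)\[C:8](C)=[CH:2]\O`. C2 is one end of that chain and carries a hydroxyl group and a hydrogen atom. C4 is the other end and carries a methyl group and a hydrogen atom. The two inner atoms, C8 and C6, are joined to each other by a single bond, and each of them bears a methyl group. In the product `C[C:6]1=[C:8](C)[C@H:2](O)[C@@H:4]1C` the two ends are joined, and a ring of four carbon atoms closes. C2-C4 forms as the only new bond. C8-C2 drops to a single bond, C6-C4 drops to a single bond, and C8-C6 rises to a double bond. No bond of the chain is broken, and the reacting atoms make up a ring of four atoms at the transition state. Both ends become stereocentres in the product.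

The forecaster reasoned that a single new bond with a shifting set of double bonds would be made in one continuous event. It therefore expected a path without any intermediate. The forecaster argued that the four-membered ring should lie above the open chain in energy, and that the conjugation of the chain would be given up on closure. It reasoned that the closure would have to pay the barrier of the reverse opening on top of that energy difference. From the same argument the forecaster concluded that the transition state should look like the product. The forecaster thought that the methyl groups on C6 and C8 would destabilise the open form, and that the hydroxyl group on C2 would ease the interconversion. The barrier was thus expected to lie somewhat below that of the unsubstituted parent.

Two conventions are needed to follow the path: energies are given in electronic energy at B3LYP-D3(BJ)/def2-SVP in the gas phase, unless something else is named, and a barrier is counted from the minimum at the reactant end of the path, and the bond orders are of Wiberg's kind, in the IAO basis. The quantity to watch is the distance between the two ends of the chain. At the opening of the relevant stretch, 2% into the stretch of the path in which the bonds change, the electronic energy at B3LYP-D3(BJ)/def2-SVP in the gas phase stands at 12.6 kcal/mol above the minimum at the reactant end of the path; C2-C4 is 2.71 Å long (bond order 0.10). What remains to be located is the top of the profile and the state of the new bond there. At the top of the profile, 61% into that stretch the energy stands at 36.1 kcal/mol; C2-C4 is 2.19 Å long (bond order 0.49). The climb comes out as a 36.1 kcal/mol barrier in electronic energy above the minimum at the reactant end of the path at B3LYP-D3(BJ)/def2-SVP in the gas phase, and on the same geometry the calculation gives a 37.5 kcal/mol barrier in electronic energy above the minimum at the reactant end of the path at ωB97M-V/def2-TZVP//B3LYP-D3(BJ)/def2-SVP in the gas phase. On the height, the blind forecast of 40.0 kcal/mol for the barrier in electronic energy above the minimum at the reactant end of the path at B3LYP-D3(BJ)/def2-SVP in the gas phase came out 3.9 kcal/mol too high. On the place of the saddle point, the blind forecast that the transition state would be late does not hold: judged by how far the bond changes have come, the transition state is central. On the form of the profile, the forecast that the path would run in one stage holds: the path has a single stage.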